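The bonds to make in `C[N:6]=[N+:3]=[N-:2].COC(=O)CC[C:5]#[CH:7]>>COC(=O)CC[c:5]1[n:6](C)[n:3][n:2][cH:7]1` are two: N6-C5 forms between the azide's substituted nitrogen and the alkyne's inner carbon, and N2-C7 forms between the azide's end nitrogen and the alkyne's terminal carbon. Nothing is cut clean through; what gives way is bond order. One partner is methyl azide, a chain of three nitrogens with formal charges: N6 carries the methyl group, N3 in the middle carries a plus charge, and N2 at the far end carries a minus charge. The other partner is a methyl ester with a terminal triple bond. C7 is the end of that triple bond and carries one hydrogen. C5 is its inner carbon and carries a chain of two methylene groups that runs to the ester group. In the same step, the triple bond C5-C7 drops to a ring bond, and N6-N3 and N3-N2, both drawn double in the azide, drop to ring bonds. The product has a new ring of five atoms, made of three nitrogens and two carbons. That ring puts the methyl-bearing N6 next to C5, which holds the ester chain, and leaves C7 with its hydrogen next to N2.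

For this reaction's class there is a card (the numbers of one class's reactions, counted together), made from 52 reactions that we computed ourselves; as drawn, each is a 1,3-dipolar cycloaddition of an azide to an alkyne; these reactions all pair an azide with a terminal alkyne; for each the path counted is the one that bonds the substituted carbon of the alkyne to the substituted nitrogen of the azide. What changes across the card's reactions: the group on the azide's nitrogen and the group on the methylene carbon beside a terminal triple bond; apart from that they are drawn alike. A barrier counts from the separated molecules; all energies are electronic, at ωB97M-V/def2-TZVP//B3LYP-D3(BJ)/def2-SVP in the gas phase. Eight of ten barriers of the card lie between 16.4 kcal/mol and 19.3 kcal/mol; the median is 18.0 kcal/mol. For a member left out, the estimate by the others' median lies 1.1 kcal/mol from its calculated barrier on the mean; it comes within two kcal/mol for 88% of the members. For this reaction, left out of the count, the card says 18.0 kcal/mol. The calculation on this reaction itself puts the barrier at 19.3 kcal/mol. Against the card's middle eight tenths this barrier lies at the span's upper edge, within 0.1 kcal/mol of that end. The estimate came out 1.3 kcal/mol too low, a miss about as large as the card's mean error of 1.1 kcal/mol. At the saddle point, eight of ten of the card's reactions show N6-C5 at 2.20 Å to 2.25 Å; estimate 2.23 Å, calculation 2.22 Å; eight of ten of the card's reactions show N2-C7 at 2.10 Å to 2.16 Å; estimate 2.12 Å, calculation 2.13 Å. N6-C5 is the longer of the two forming bonds in the card's estimate and in the calculation alike.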